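Note to self, groups on the reacting atoms, straight from the drawing: `CC[S@:8](=O)[O:3][CH2:5][CH:2]=[C:4](C)C>>CC[S@:8](=O)(=[O:3])[C:4](C)(C)[CH:2]=[CH2:5]`. On the left, S8 carries an ethyl group, one doubly bonded oxygen and the singly bonded oxygen O3. O3 is also bonded to the methylene carbon C5, C5 to the alkene carbon C2, which has one hydrogen, and C2 is double-bonded to C4, which carries two methyl groups and no hydrogen. As drawn, from left to right, this step is a [2,3] rearrangement of an allyl sulfinate to an allyl sulfone. The reactant is `CC[S@:8](=O)[O:3][CH2:5][CH:2]=[C:4](C)C` and the product is `[CH2:5]=[CH:2][C:4](C)(C)[S:8](=O)(=[O:3])CC`. Bond by bond: C4-S8 forms and C5-O3 breaks. O3-S8 rises to a double bond, C2-C5 rises to a double bond, and C4-C2 drops to a single bond. At the saddle point the reacting atoms S8, O3, C5, C2 and C4 form a ring of five atoms. In the sulfone, S8 has the ethyl group, two doubly bonded oxygens and C4. C4 has four carbon or sulfur neighbours: S8, C2 and the two methyl carbons. C2 and C5 make up a vinyl group with C5 as its methylene end. No structure was relaxed in a solvent model: each such model acts on the gas-phase geometries as they are; every barrier is taken from the reactant at its lowest located minimum; the barriers told here are electronic energies, all at B3LYP-D3(BJ)/def2-SVP. For this step a barrier of 32.6 kcal/mol in the gas phase stands beside one of 30.2 kcal/mol in a conductor-like polarizable continuum model of toluene, a shift of -2.4 kcal/mol with the change of medium. Among the steps counted for the class, 96 in all, the barrier shifts by a median of -1.7 kcal/mol, in eight of ten steps by -2.4 kcal/mol to -1.4 kcal/mol; this step belongs to those counted and lies at the lower edge of that span. Should a further step of the class come up, the barrier in the conductor-like model of toluene is estimated as the one in the gas phase less 1.7 kcal/mol; that estimate has a margin of 0.7 kcal/mol (so far does the span reach from its median); the margin is as wide as the shift scatters in the class and says nothing of a model's accuracy. On the present step 32.6 kcal/mol less 1.7 kcal/mol comes out at 30.9 kcal/mol, beside 30.2 kcal/mol computed in the conductor-like model of toluene; the gap, 0.7 kcal/mol, lies inside the margin; had nothing been taken off, 2.4 kcal/mol would lie between the two.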